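In `CC(C)(c1ccc([N+](=O)[O-])cc1)[CH:8]=[O+:9][BH3-:7]>>CC(C)(c1ccc([N+](=O)[O-])cc1)[CH2:8][O:9][BH2:7]`, the bond B7-H7 has to break and the bond H7-C8 has to form, which carries the hydrogen H7 from boron across to the carbonyl carbon. B7 and C8 are both joined to O9: H7 travels between two neighbours of the same oxygen. The starting molecule is an aldehyde with borane held on its carbonyl oxygen. O9 is double-bonded to C8 and singly bonded to B7, and it is drawn with a positive charge, while B7 is drawn with a negative one. B7 carries three hydrogens, H7 and two others. C8 is the formyl carbon: it bears one hydrogen of its own, and its other neighbour is a quaternary carbon. That quaternary carbon carries two methyl groups and a six-membered aromatic ring, and the ring has a nitro group para to it. In the product, C8 bears a second hydrogen, the former H7, and has become a methylene carbon. C8-O9 drops to a single bond. B7 is left with two hydrogens and O9, and the formal charges on O9 and B7 are gone.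

Of this reaction's class 31 reactions are computed by us and summarised on a card (the numbers of one class's reactions, counted together); each is, as drawn, a hydride shift from boron to carbon in the Lewis adduct of a borane and a carbonyl compound; these reactions all start from the adduct of an aldehyde whose formyl group stands on an aromatic ring, a propanal or 2-methylpropanal with an aromatic ring at position 2, or a ketone with an aromatic ring and a saturated carbon on its carbonyl carbon, and borane or dimethylborane, and have their barrier counted from that adduct, not from the free reactants; each holds 13 to 18 non-hydrogen atoms in all. The setting: electronic energy, ωB97M-V/def2-TZVP//B3LYP-D3(BJ)/def2-SVP, the gas phase; a barrier is measured from the minimum at the reactant end of the path. From 10.1 kcal/mol to 13.5 kcal/mol run the middle eight tenths of the card's barriers; the median of all is 13.2 kcal/mol. The card's test on itself: each member is left out in turn and given the median of the others; the mean absolute error is 1.3 kcal/mol, and 71% of the estimates lie within two kcal/mol. This reaction's own estimate, made without it, is 13.1 kcal/mol. The calculation on this reaction itself puts the barrier at 13.2 kcal/mol. Held against the range that eight in ten of the card's barriers fill, this barrier lies inside it. Estimate and calculation lie 0.1 kcal/mol apart, the estimate too low; on the mean the card errs by 1.3 kcal/mol, so this miss is the smaller. At the saddle point, for H7-C8 the card's middle eight tenths run from 1.93 Å to 2.16 Å, the card's estimate is 2.06 Å, the calculated length 2.10 Å; for B7-H7 the card's middle eight tenths run from 1.24 Å to 1.26 Å, the card's estimate is 1.24 Å, the calculated length 1.24 Å.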